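Question: which groups stand at the reacting atoms of this step, which bonds are new, which are gone, and how many molecules stand on each of its two sides?

As drawn, the reaction is `C1COC([c:11]2[n:4][n:2][cH:1][n:5][n:6]2)O1.CO[C:10]#[CH:7]>>CO[C:10]1=[CH:7][C@@:11]2(C3OCCO3)[N:4]=[N:2][C@@H:1]1[N:5]=[N:6]2`. As drawn, from left to right, this step is a Diels-Alder reaction of an azine with an alkyne.

Answer: The azine `[cH:1]1[n:2][n:4][c:11](C2OCCO2)[n:6][n:5]1` is a six-membered ring of four nitrogen atoms and two carbon atoms. Of those two carbons, C11 carries a saturated five-membered ring with two oxygen atoms, attached through the carbon between those oxygens, while C1, opposite C11, carries a hydrogen. In the alkyne `[CH:7]#[C:10]OC`, C10 carries a methoxy group and C7, the terminal carbon, carries a hydrogen. Two molecules stand on the left, and one stands on the right: the bicyclic product `COC1=C[C@]2(C3OCCO3)N=N[C@H]1N=N2`.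

Two bonds form: C1-C10 joins the hydrogen-bearing ring carbon to the methoxy-bearing alkyne carbon, and C11-C7 joins the substituted ring carbon to the terminal alkyne carbon. No pair of bonded atoms comes apart; what is gone is multiple-bond character. C1-N2, C1-N5, N4-C11 and N6-C11 each drop to a single bond, N2-N4 and N5-N6 each rise to a double bond, and C10-C7, a triple bond in the alkyne, is a double bond in the product. C1 and C11 are the bridgeheads, joined by three bridges of two atoms each. The methoxy group stands on the carbon bridge, at the end next to the hydrogen-bearing bridgehead.

A single level serves throughout, B3LYP-D3(BJ)/def2-SVP in the gas phase, for geometries and harmonic frequencies too; the class is one in which two molecules become one; a reaction energy here is the product side's energy less the reactant side's, taken between the separate, relaxed molecules of the two sides; 298.15 K, every species an ideal gas at 1 atm; the entropy term means minus the temperature times the entropy of the product side less that of the reactant side, so lost entropy shows as a plus. This step's reaction energy: -50.2 kcal/mol in electronic energy, -31.8 kcal/mol in free energy; the correction is +18.4 kcal/mol. By itself the entropy term is +16.3 kcal/mol: of two molecules' translation and rotation only one molecule's is left in the product; zero-point energy and thermal enthalpy make up the other +2.1 kcal/mol of the correction. Taking every class together, over 30,148 computed steps in which two molecules become one, none larger than 28 non-hydrogen atoms, the middle one of the corrections is +18.1 kcal/mol; four in five stay between +16.0 kcal/mol and +19.8 kcal/mol; for a step whose class is not counted, that gives the rule by the count of molecules: electronic reaction energy plus 18.1 kcal/mol, margin 2.1 kcal/mol. The margin is too narrow for some kinds of joining, though, whose correction is only about 15 kcal/mol. Narrowed to this class (182 counted steps) the median correction is +17.7 kcal/mol and four in five fall between +15.7 kcal/mol and +19.3 kcal/mol; this step's own correction lies inside that range. To estimate the reaction energy in free energy of a further step of this class, add 17.7 kcal/mol to its electronic reaction energy and allow a margin of 2.0 kcal/mol, that range's farthest reach from its median, which covers at least four in five of the counted steps; what the margin covers is the correction's spread, not the error of a reaction energy. The rule by the count of molecules, worked on this step, gives -32.1 kcal/mol where the calculation has -31.8 kcal/mol: 0.3 kcal/mol apart, inside that rule's margin of 2.1 kcal/mol. The class's rule yields -50.2 kcal/mol plus 17.7 kcal/mol, that is -32.5 kcal/mol, and leaves 0.7 kcal/mol to the computed -31.8 kcal/mol: inside the class's margin of 2.0 kcal/mol; the nearer estimate is the one by the count of molecules.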